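The reactant `C/C=[C:2](\[NH2:4])[NH:8][CH:3](O)[CH3:1]` carries, on the carbinol carbon C3, a hydroxyl group, the methyl carbon C1 and the nitrogen N8. N8 links C3 to the alkene carbon C2, and C2 in turn bears the amino nitrogen N4 with its hydrogen H4. The products as drawn are methane, `[CH4:1]`, and a chain, `[H]/[O+]=[CH:3]/[NH:8]/[C:2](=C/C)[NH-:4]`, with a positive formal charge on oxygen and a negative one on N4. Three bonds must change for this: C3-C1 breaks, N4-H4 breaks, and C1-H4 forms. The atoms C1, C3, N8, C2, N4 and H4 make up a ring of six at the transition state.

From the structures alone, the forecaster reasoned that the lone pair of N8 would push toward C3 while the methyl group departs with carbanion character. It reasoned that such a methyl group is a very poor leaving group and that the amino hydrogen is only weakly acidic, so that neither event should help the other. The forecaster therefore expected C3-C1 to stretch ahead of N4-H4, with the hydrogen transfer expected only once C1 had become basic enough. This would give a single transition state on a path with two recognizable stages. The forecaster also argued that separating charges with nothing around to stabilize them should be costly, so that the transition state would be late and the barrier would be very high.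

Two conventions are needed for following the path. For the energies, barriers are counted from the minimum at the reactant end of the path; unless something else is named they are given in electronic energy, in the gas phase, at B3LYP-D3(BJ)/def2-SVP. For the bonds, the bond orders are of Wiberg's kind, in the IAO basis and the charges are IAO charges.

The place to look on the reactant side of the path is the methyl carbon and its distance from C3, set beside the position of H4 between N4 and C1: at 25% of the stretch of the path in which the bonds change the electronic energy at B3LYP-D3(BJ)/def2-SVP in the gas phase is 44.6 kcal/mol above the minimum at the reactant end of the path, with C1-H4 at 1.93 Å (bond order 0.04), N4-H4 at 1.01 Å (0.85), C3-C1 at 2.09 Å (0.73). What to watch next is the hydrogen itself, whose two partners are N4 and C1. For this pair the calculation finds that along the path N4-H4 and C1-H4 change together. On the sequence of the carbon-carbon and nitrogen-hydrogen bonds: the blind forecast that C3-C1 would change before N4-H4 along the path has the numbers leaning its way: they put C3-C1 ahead, though not by enough on every measure for a firm call. On the form of the path as a whole: the forecast that the path would run in two stages does not hold: along the path the bonds change in one stage.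

Where does the top of the path lie? In the calculation the transition state comes at 64% of the stretch of the path in which the bonds change. On its position as read from the bonds: the blind forecast that the transition state would be late does not hold: judged by how far the bond changes have come, the transition state is central.

How high is that top? The calculation along the path gives a barrier of 70.6 kcal/mol in electronic energy above the minimum at the reactant end of the path at B3LYP-D3(BJ)/def2-SVP in the gas phase. A single-point energy on the same geometries gives a barrier of 77.5 kcal/mol in electronic energy above the minimum at the reactant end of the path at ωB97M-V/def2-TZVP//B3LYP-D3(BJ)/def2-SVP in the gas phase. On the height: the blind forecast of 78.0 kcal/mol for the barrier in electronic energy above the minimum at the reactant end of the path at B3LYP-D3(BJ)/def2-SVP in the gas phase came out 7.4 kcal/mol too high.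

Beyond the top, the question is where methane stands relative to the charged chain it has left, and what energy remains at the end of the stretch: at 100% of the stretch of the path in which the bonds change the electronic energy at B3LYP-D3(BJ)/def2-SVP in the gas phase is 50.1 kcal/mol above the minimum at the reactant end of the path, with C1-H4 at 1.10 Å (bond order 0.87), N4-H4 at 1.91 Å (0.08), C3-C1 at 2.75 Å (0.01).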